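I look at the drawing first: `FC(F)(F)[C:6](=[CH2:9])[N-:2][N+:4]#[C:3]c1ccncc1>>FC(F)(F)[C:6]1=[N:2][N:4]=[C:3](c2ccncc2)[CH2:9]1`. C3 carries the pyridine ring. C6 carries the trifluoromethyl group and sits next to N2, which has the formal negative charge. C9 is a bare methylene end, double-bonded to C6. N4 has the formal positive charge and a triple bond to C3. So C9, C6, N2, N4 and C3 make an open chain, and its two ends are C9 and C3. C3-C9 forms, so a five-membered ring closes. C6-C9 drops to a single bond. N2-C6 rises to a double bond. C3-N4, triple on the left, is double on the right.

As drawn, from left to right, this step is a 1,5-electrocyclisation of an N-vinyl nitrile imine.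

I have three questions. How high is the barrier to this closure? What does the reaction energy come to? How far do those numbers differ from level to level?

The saddle point and the minima on both sides were optimised at B3LYP-D3(BJ)/def2-SVP. Every other level is a single point on those geometries. I fix the convention now: the level is B3LYP-D3(BJ)/def2-SVP in the gas phase, the energies are given in electronic energy and a barrier is counted from the reactant at its lowest located minimum, unless something else is named.

I start with the level of the geometries. The calculation gives a barrier that comes to 20.7 kcal/mol above the reactant at its lowest located minimum, in electronic energy at B3LYP-D3(BJ)/def2-SVP in the gas phase. The ring closure comes out with a reaction energy of -35.8 kcal/mol between the reactant and the product, each at its lowest located minimum, in electronic energy at B3LYP-D3(BJ)/def2-SVP in the gas phase.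

Now I keep the structures and change the level, starting with M06-2X/6-31G(d). The closure needs a barrier that comes to 20.2 kcal/mol above the reactant at its lowest located minimum, in electronic energy at M06-2X/6-31G(d)//B3LYP-D3(BJ)/def2-SVP in the gas phase. I note a reaction energy of -44.6 kcal/mol between the reactant and the product, each at its lowest located minimum, in electronic energy at M06-2X/6-31G(d)//B3LYP-D3(BJ)/def2-SVP in the gas phase. With B3LYP-D3(BJ)/def2-SVP as the reference, M06-2X/6-31G(d)//B3LYP-D3(BJ)/def2-SVP moves the barrier, counted from the reactant at its lowest located minimum, by no more than 0.5 kcal/mol, in electronic energy in the gas phase: the two values count as about the same.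

I change the basis set and go to M06-2X/def2-TZVP. Here I find a barrier that comes to 21.1 kcal/mol above the reactant at its lowest located minimum, in electronic energy at M06-2X/def2-TZVP//B3LYP-D3(BJ)/def2-SVP in the gas phase. Beside it stands a reaction energy of -41.4 kcal/mol between the reactant and the product, each at its lowest located minimum, in electronic energy at M06-2X/def2-TZVP//B3LYP-D3(BJ)/def2-SVP in the gas phase. With B3LYP-D3(BJ)/def2-SVP as the reference, M06-2X/def2-TZVP//B3LYP-D3(BJ)/def2-SVP moves the barrier, counted from the reactant at its lowest located minimum, by no more than 0.4 kcal/mol, in electronic energy in the gas phase: the two values count as about the same.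

Then I take ωB97X-D/def2-TZVP. This single point has a barrier that comes to 18.1 kcal/mol above the reactant at its lowest located minimum, in electronic energy at ωB97X-D/def2-TZVP//B3LYP-D3(BJ)/def2-SVP in the gas phase. It also has a reaction energy of -45.6 kcal/mol between the reactant and the product, each at its lowest located minimum, in electronic energy at ωB97X-D/def2-TZVP//B3LYP-D3(BJ)/def2-SVP in the gas phase. With B3LYP-D3(BJ)/def2-SVP as the reference, ωB97X-D/def2-TZVP//B3LYP-D3(BJ)/def2-SVP gives a barrier, counted from the reactant at its lowest located minimum, that is 2.6 kcal/mol lower, in electronic energy in the gas phase.

I end with ωB97M-V/def2-TZVP. The closure shows a barrier that comes to 15.9 kcal/mol above the reactant at its lowest located minimum, in electronic energy at ωB97M-V/def2-TZVP//B3LYP-D3(BJ)/def2-SVP in the gas phase. I write down a reaction energy of -48.3 kcal/mol between the reactant and the product, each at its lowest located minimum, in electronic energy at ωB97M-V/def2-TZVP//B3LYP-D3(BJ)/def2-SVP in the gas phase. With B3LYP-D3(BJ)/def2-SVP as the reference, ωB97M-V/def2-TZVP//B3LYP-D3(BJ)/def2-SVP gives a barrier, counted from the reactant at its lowest located minimum, that is 4.8 kcal/mol lower, in electronic energy in the gas phase.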